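I start from what the paths share. They all begin with the same two molecules, `CC/[CH:6]=[N+:7](/C)[O-:5]` and `C[C:2](CC#N)=[CH2:1]`. I read the atoms. The first molecule has C6 double-bonded to N7. N7 carries a methyl group, O5 and a formal plus. O5 carries a formal minus. C6 bears an ethyl group. The other molecule has a double bond between C1 and C2. C1 is a bare methylene end. C2 bears a methyl group and a cyanomethyl group. On every path, two bonds form, one to C6 and one to O5. The reacting atoms form a ring of five atoms. C6-N7 drops to a single bond. C2-C1 drops to a single bond.

Now the fork. One orientation makes C6-C2 and O5-C1, and the substituted carbon meets carbon: `CC/[CH:6]=[N+:7](/C)[O-:5].C[C:2](CC#N)=[CH2:1]>>CC[C@@H:6]1[N:7](C)[O:5][CH2:1][C@:2]1(C)CC#N`. The other makes C6-C1 and O5-C2, and the substituted carbon meets oxygen: `CC/[CH:6]=[N+:7](/C)[O-:5].C[C:2](CC#N)=[CH2:1]>>CC[C@@H:6]1[N:7](C)[O:5][C@@:2](C)(CC#N)[CH2:1]1`. Each orientation comes as endo and as exo, with the methyl group as the reference group. That gives four paths and four products. The endo substituted carbon at carbon path leads to `CC[C@@H]1N(C)OC[C@]1(C)CC#N`. The exo substituted carbon at oxygen path leads to `CC[C@H]1C[C@](C)(CC#N)ON1C`. The endo substituted carbon at oxygen path leads to `CC[C@H]1C[C@@](C)(CC#N)ON1C`. The exo substituted carbon at carbon path leads to `CC[C@@H]1N(C)OC[C@@]1(C)CC#N`.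

What stays open? How long are the new bonds at each transition state? How high is each barrier? Does the orientation matter, and does endo or exo? I take these in turn.

I go to the saddle points, one path at a time. The optimised structure shows lengths of 2.19 Å for C6-C2 and 2.05 Å for O5-C1 at the transition state of the endo substituted carbon at carbon path. Then I turn to the other orientation, where the new bonds are C6-C1 and O5-C2. There the calculation finds lengths of 2.13 Å for C6-C1 and 2.15 Å for O5-C2 at the transition state of the exo substituted carbon at oxygen path. Its endo counterpart has lengths of 2.17 Å for C6-C1 and 2.16 Å for O5-C2 at the transition state of the endo substituted carbon at oxygen path. Back to the bonds C6-C2 and O5-C1, now in the exo form. I read lengths of 2.20 Å for C6-C2 and 2.03 Å for O5-C1 at the transition state of the exo substituted carbon at carbon path.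

Now the heights. For all that comes, energies are given in electronic energy at ωB97M-V/def2-TZVP//B3LYP-D3(BJ)/def2-SVP in the gas phase and a barrier is counted from the separated molecules, unless something else is named. I set the four paths side by side. As computed, in rising order of the barrier in electronic energy above the separated molecules at ωB97M-V/def2-TZVP//B3LYP-D3(BJ)/def2-SVP in the gas phase: the exo substituted carbon at oxygen path, 12.8 kcal/mol, and the endo substituted carbon at oxygen path, 13.5 kcal/mol, about the same; the exo substituted carbon at carbon path, 18.0 kcal/mol, and the endo substituted carbon at carbon path, 18.6 kcal/mol, about the same.

I commit to the verdict pair by pair. For the two paths at oxygen, the barrier in electronic energy above the separated molecules at ωB97M-V/def2-TZVP//B3LYP-D3(BJ)/def2-SVP in the gas phase of the exo substituted carbon at oxygen path and that of the endo substituted carbon at oxygen path lie 0.7 kcal/mol apart, which counts as about the same. The exo substituted carbon at oxygen path and the endo substituted carbon at oxygen path lie too close to name a winner. Now I hold exo fixed and change the orientation. Here the barrier in electronic energy above the separated molecules at ωB97M-V/def2-TZVP//B3LYP-D3(BJ)/def2-SVP in the gas phase of the exo substituted carbon at carbon path lies 5.2 kcal/mol above that of the exo substituted carbon at oxygen path.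

What sets the transition states apart? One note on terms comes here: by bond order is meant the Wiberg bond order in the IAO basis, by charge the IAO charge, at B3LYP-D3(BJ)/def2-SVP. How far along is each one? For the paths at oxygen, the transition state of the exo substituted carbon at oxygen path is early, and the transition state of the endo substituted carbon at oxygen path is early. For the paths at carbon, the transition state of the endo substituted carbon at carbon path is central, and the transition state of the exo substituted carbon at carbon path is central. How do the two new bonds compare on that exo path? At the transition state of the exo substituted carbon at carbon path, O5-C1 and C6-C2 are about equally far along.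

The alkene carbons carry charge too. I read -0.33 e on C1 at the transition state of the exo substituted carbon at oxygen path beside 0.08 e on C2. The other orientation has -0.21 e on C1 at the transition state of the exo substituted carbon at carbon path beside -0.04 e on C2. And O5, which began with the formal minus? In the calculation, in rising order of the charge on O5 at the transition state: the endo substituted carbon at oxygen path, -0.46 e, and the exo substituted carbon at oxygen path, -0.46 e, about the same; the endo substituted carbon at carbon path, -0.42 e, and the exo substituted carbon at carbon path, -0.42 e, about the same.

Does the charge on O5 go along with the barrier here?

Among the four paths, in every pair that differs in both, the lower barrier in electronic energy above the separated molecules at ωB97M-V/def2-TZVP//B3LYP-D3(BJ)/def2-SVP in the gas phase goes with the more negative charge on O5 at the transition state.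

Now the reaction energies. In the calculation, in rising order of the reaction energy in electronic energy between the separate, relaxed molecules of the two sides at ωB97M-V/def2-TZVP//B3LYP-D3(BJ)/def2-SVP in the gas phase: the endo substituted carbon at oxygen path, -37.3 kcal/mol, and the exo substituted carbon at oxygen path, -36.8 kcal/mol, about the same; the endo substituted carbon at carbon path, -30.3 kcal/mol, and the exo substituted carbon at carbon path, -30.2 kcal/mol, about the same.

Does the reaction energy go along with the barrier here?

Among the four paths, in every pair that differs in both, the lower barrier in electronic energy above the separated molecules at ωB97M-V/def2-TZVP//B3LYP-D3(BJ)/def2-SVP in the gas phase goes with the lower reaction energy between the separate, relaxed molecules of the two sides.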